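Which bonds form and which break in the step `C[C:1](=O)[O:2]/[C:6](C)=[CH:3]\[C:5](C)=[N:4]\C1CC1>>C[C:1](=O)[N:4](C1CC1)/[C:5](C)=[CH:3]\[C:6](C)=[O:2]`, and what is the molecule on each side of it? The reactant `C[C:1](=O)[O:2]/[C:6](C)=[CH:3]\[C:5](C)=[N:4]\C1CC1` is an enol acetate at one end and an imine at the other. O2 joins the acetyl carbon C1 to C6, and C1 carries a methyl group and a carbonyl oxygen beside O2. N4, the imine nitrogen, bears a cyclopropyl group and stands at the other end of the chain O2, C6, C3, C5, N4. C5 and C6 each carry a methyl group, and C3 carries one hydrogen. The step drawn here, read from left to right, is a 1,5-shift of an acyl group from oxygen to nitrogen. On the product side stands `C[C:6](=[O:2])/[CH:3]=[C:5](/C)[N:4]([C:1](C)=O)C1CC1`, an enamide whose nitrogen N4 holds the acetyl group and the cyclopropyl group, with a ketone at C6. The new bond N4-C1 forms between the imine nitrogen and the acetyl carbon. O2-C1 breaks in the same step, and O2 stays bonded to C6 alone. Along the chain, C6-O2 rises to a double bond and C3-C6 drops to a single bond. C5-C3 rises to a double bond and N4-C5 drops to a single bond. N4 has two bonded neighbours in the reactant and three in the product; O2 has two in the reactant and one in the product. Throughout this class one molecule becomes another; the level is B3LYP-D3(BJ)/def2-SVP in the gas phase, for geometries and harmonic frequencies too; both reaction energies are taken between the reactant and the product, each at its lowest located minimum, the reactant side's energy being taken off the product side's; 298.15 K, every species an ideal gas at 1 atm. For this step the calculation gives a reaction energy of -9.6 kcal/mol in electronic energy and of -8.7 kcal/mol in free energy: its correction is +0.9 kcal/mol. +0.7 kcal/mol is the entropy term by itself: with the count of molecules unchanged, translation carries over and rotation nearly so; zero-point energy and thermal enthalpy make up the other +0.2 kcal/mol of the correction. Over all 14,077 computed steps in which one molecule becomes another, whatever their class, none larger than 26 non-hydrogen atoms, 0.0 kcal/mol is the median correction, and from -1.7 kcal/mol to +2.8 kcal/mol lie four in five; so a step of no known class is estimated by its electronic reaction energy unchanged, with 2.8 kcal/mol as the margin. Narrowed to this class (156 counted steps) the median correction is +1.4 kcal/mol and four in five fall between +0.5 kcal/mol and +2.4 kcal/mol; this step lies inside that range. On a further step of the class the estimate of the reaction energy in free energy is its electronic reaction energy plus 1.4 kcal/mol, give or take 1.0 kcal/mol, as far as that range reaches from the median; the two margins come from how far the corrections scatter; the error of the level itself is in neither. Worked on this step, the rule by the count of molecules keeps -9.6 kcal/mol; computed: -8.7 kcal/mol; 0.9 kcal/mol apart, inside the count's margin of 2.8 kcal/mol. By the class's rule the estimate is -9.6 kcal/mol plus 1.4 kcal/mol, or -8.2 kcal/mol: a gap of 0.5 kcal/mol to the computed -8.7 kcal/mol, inside that rule's margin of 1.0 kcal/mol; on this step the class's rule is the closer of the two.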